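Six reacting atoms form the ring at the saddle point of `O=C[C:4]([CH:9]=[CH2:1])=[CH2:8].Clc1ccccc1[CH:7]=[O:3]>>O=C[C:4]1=[CH:9][CH2:1][O:3][C@@H:7](c2ccccc2Cl)[CH2:8]1`, and it is in this ring that the bonds change. Going around it, they are C8, C4, C9, C1, O3 and C7.

The step drawn here, read from left to right, is a hetero-Diels-Alder reaction of a diene with a heterodienophile.

What does each molecule bring to the ring? The diene `[CH2:1]=[CH:9][C:4](=[CH2:8])C=O` brings C8, C4, C9 and C1, and a formyl group stands on C4. The aldehyde `[O:3]=[CH:7]c1ccccc1Cl` brings C7 and O3, and a chlorinated benzene ring stands on C7.

Which bonds have to change on the way to the product `O=C[C:4]1=[CH:9][CH2:1][O:3][C@@H:7](c2ccccc2Cl)[CH2:8]1`? Two bonds form, C8-C7 and C1-O3. C4-C9 rises to a double bond. C8-C4 drops to a single bond. C9-C1 drops to a single bond. C7-O3 drops to a single bond. In the drawn product, O3 sits in the new ring between C1 and C7, and the formyl group remains on C4.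

Where do the energies of this step come from? The saddle point and the minima on both sides were optimised at B3LYP-D3(BJ)/def2-SVP, and every other level named here is a single point on those geometries. The setting, unless another is named: electronic energy, B3LYP-D3(BJ)/def2-SVP, the gas phase, with a barrier measured from the separated molecules.

How high is the barrier at the level of the geometries? The calculation gives a barrier of 15.6 kcal/mol at B3LYP-D3(BJ)/def2-SVP in the gas phase, in electronic energy, above the separated molecules.

What do the single points make of the same saddle point? One of them yields a barrier of 19.6 kcal/mol at ωB97X-D/def2-SVP//B3LYP-D3(BJ)/def2-SVP in the gas phase, in electronic energy, above the separated molecules. With the other basis set, the figure is a barrier of 21.5 kcal/mol at ωB97X-D/6-311+G(d,p)//B3LYP-D3(BJ)/def2-SVP in the gas phase, in electronic energy, above the separated molecules.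

And what separates the two ends of the step? The geometries' own level has a -28.8 kcal/mol reaction energy at B3LYP-D3(BJ)/def2-SVP in the gas phase, in electronic energy, between the separate, relaxed molecules of the two sides. The first single point has a -34.6 kcal/mol reaction energy at ωB97X-D/def2-SVP//B3LYP-D3(BJ)/def2-SVP in the gas phase, in electronic energy, between the separate, relaxed molecules of the two sides. The second has a -29.9 kcal/mol reaction energy at ωB97X-D/6-311+G(d,p)//B3LYP-D3(BJ)/def2-SVP in the gas phase, in electronic energy, between the separate, relaxed molecules of the two sides.

How far does each single point stand from the geometries' own level on the barrier? Taking them in the same sequence, going from B3LYP-D3(BJ)/def2-SVP to ωB97X-D/def2-SVP//B3LYP-D3(BJ)/def2-SVP, in electronic energy in the gas phase, raises the barrier, counted from the separated molecules, by 4.0 kcal/mol. Then, going from B3LYP-D3(BJ)/def2-SVP to ωB97X-D/6-311+G(d,p)//B3LYP-D3(BJ)/def2-SVP, in electronic energy in the gas phase, raises the barrier, counted from the separated molecules, by 5.9 kcal/mol.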